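A: In the forecaster's view the first thing to see in `Clc1cccc([C:3]2=[CH:9][C@@H:2]3O[C@H:4]2[CH:5]=[CH:8]3)c1>>Clc1cccc(-[c:3]2[cH:9][cH:2]o[cH:4]2)c1.[CH:8]#[CH:5]` was a bicyclic frame with bridgeheads C2 and C4 on one oxygen.

As drawn, from left to right, this step is a retro-Diels-Alder loss of an alkyne from a 7-oxanorbornadiene to a furan.

B: What sits where in that frame?

A: One double bond runs between C3 and C9, and C3 carries the chloroaryl group. The other double bond runs between C5 and C8. C2-C8 and C4-C5 are the two bonds that break. C5 and C8 leave as the alkyne, and the ring of C2, C9, C3, C4 and the oxygen remains as the furan.

B: How far did the forecaster think those two bonds would stretch?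

A: It expected both to be stretched considerably at the transition state and still short of the separation of free fragments. The forecaster judged that the aryl group on C3 would break the symmetry only slightly. It concluded that the two lengths should lie close together.

B: And the look of the transition state?

A: The forecaster concluded that the transition state would be central.

B: The barrier?

A: The forecaster assumed that rings of this class lose the alkyne on moderate heating, and it inferred its barrier from that.

B: Then to the calculation. Where do the two bonds begin?

A: In the calculation the path opens with C2-C8 at 1.55 Å at the reactant end of the path and C4-C5 at 1.55 Å.

B: Stretched to what?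

A: The calculation places C2-C8 at 2.23 Å at the transition state. The forecast of 2.14 Å for C2-C8 was 0.09 Å too short, which counts as a hit.

B: And the other one?

A: The optimised structure has C4-C5 at 2.10 Å. The forecast of 2.19 Å for C4-C5 was 0.09 Å too long, which counts as a hit. Set side by side, C2-C8 at the transition state, 2.23 Å, is longer than C4-C5, 2.10 Å.

B: What does the bonding itself look like there?

A: Bond orders are Wiberg bond orders in the IAO basis and charges are IAO charges, at B3LYP-D3(BJ)/def2-SVP. The computed structure shows C2-C8 with a bond order of 0.36 at the transition state and C4-C5 with a bond order of 0.42. The bond order of C4-C5 at the transition state, 0.42, is larger than that of C2-C8, 0.36.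

B: How far is that along the whole change?

A: C2-C8 stands at 63% of its change in bond order at the transition state, and C4-C5 stands at 57% of its change in bond order.

B: And the pair as a whole?

A: The two breaking bonds have made 60% of their change in bond order on average, with a synchronicity of 0.95 at the transition state. The blind forecast that the transition state would be central holds: the transition state is central.

B: How many stages does the path have?

A: The path has a single stage.

B: What of the bonds that stay intact?

A: In the drawn furan, C2-C9 and C3-C4 are double bonds and C9-C3 is single, and in the drawn alkyne C5-C8 is triple. Around the ring the calculation reports C2-C9 with a bond order of 1.34 at the transition state, C3-C4 with a bond order of 1.25 and C9-C3 with a bond order of 1.47. The departing unit has C5-C8 with a bond order of 2.49.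

B: That leaves the energy. How high is the climb?

A: Unless something else is named, an energy here is a free energy (harmonic, 1 atm) at ωB97M-V/def2-TZVP on geometries from B3LYP-D3(BJ)/def2-SVP in the gas phase, and a barrier is counted from the reactant at its lowest located minimum. For the whole step the calculation finds a 1.2 kcal/mol reaction energy in free energy (harmonic, 1 atm) between the separate, relaxed molecules of the two sides at ωB97M-V/def2-TZVP//B3LYP-D3(BJ)/def2-SVP in the gas phase. The climb comes out as a barrier of 37.9 kcal/mol in free energy (harmonic, 1 atm) above the reactant at its lowest located minimum at ωB97M-V/def2-TZVP//B3LYP-D3(BJ)/def2-SVP in the gas phase. The blind forecast of 31.0 kcal/mol for the barrier in free energy (harmonic, 1 atm) above the reactant at its lowest located minimum at ωB97M-V/def2-TZVP//B3LYP-D3(BJ)/def2-SVP in the gas phase was 6.9 kcal/mol too low.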